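Ethene and a hydroxy-substituted chain of three nitrogen atoms react as `[CH2:2]=[CH2:9].CN[N:1]([OH:4])[NH:8]C>>CN[N:1]=[O:4].C[NH:8][CH2:9][CH3:2]`. How high is the barrier, and how do H4-O4 and C2-H4 compare in how far each has changed at the transition state? The convention for the answer: energies are given in electronic energy at B3LYP-D3/TZVP in the gas phase, unless something else is named, and a barrier is counted from the separate reactants, each as the data set optimised it on its own. The energies are the RGD1 data set's own, at B3LYP-D3/TZVP; the set assigned the saddle point to this reaction with a trained classifier and reports no path followed from it at a DFT level; bond orders and charges are ours, at B3LYP-D3(BJ)/def2-SVP on the data set's geometries.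

The solution begins with the drawn structures. In `CN[N:1]([OH:4])[NH:8]C` the central nitrogen N1 carries the hydroxyl group, made of O4 and H4, and two methylamino groups, one of which holds N8. In `[CH2:2]=[CH2:9]` the two carbons C2 and C9 share a double bond. On the product side, `[CH3:2][CH2:9][NH:8]C` contains N8 bonded to C9 and the former H4 bonded to C2, while `CN[N:1]=[O:4]` retains N1, O4 and the other methylamino group. Four bonds are therefore made or unmade between the two pictures. C2-H4 forms and C9-N8 forms. H4-O4 breaks and N8-N1 breaks. N1-O4 rises to a double bond, and C9-C2 drops to a single bond. The six atoms C2, C9, N8, N1, O4 and H4 can be written as one closed ring, so a cyclic transition state of six atoms is the natural arrangement to examine.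

What should such a saddle point cost? The forecaster reasoned that the trade of bonds gives a strong driving force. It thought that the remaining methylamino group on N1 would stabilise the emerging nitroso group and so ease the barrier. The forecaster argued that ethene is an unactivated alkene, so the barrier should nonetheless be that of a demanding cyclic addition. The calculation gives a barrier in electronic energy at B3LYP-D3/TZVP in the gas phase (above the separate reactants, each as the data set optimised it on its own) that comes to 35.3 kcal/mol. On the barrier: the blind forecast of 33.0 kcal/mol for the barrier in electronic energy at B3LYP-D3/TZVP in the gas phase (above the separate reactants, each as the data set optimised it on its own) came out 2.3 kcal/mol too low. For the balance of the two sides the calculation gives a -40.2 kcal/mol reaction energy in electronic energy at B3LYP-D3/TZVP in the gas phase (between the molecules of the two sides, each as the data set optimised it on its own). The back reaction faces a 75.5 kcal/mol reverse barrier in electronic energy at B3LYP-D3/TZVP in the gas phase (above the separate products, each as the data set optimised it on its own).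

The next question is the geometry of the ring. The forecaster assumed that the nitrogen-nitrogen bond is intrinsically weak and that the departing nitroso fragment is stabilised. It reasoned that hydrogen transfer and nitrogen-nitrogen cleavage should therefore run ahead of carbon-nitrogen bond formation. The forming C9-N8 contact was accordingly expected to be long, and N8-N1 was expected to be stretched beyond a normal single bond. The calculation gives lengths of 1.47 Å for C2-H4 and 1.82 Å for C9-N8 and 1.18 Å for H4-O4 and 1.50 Å for N8-N1 at the transition state. On the carbon-nitrogen contact: the forecast of 2.05 Å for C9-N8 came out 0.23 Å too long. On the nitrogen-nitrogen bond: the forecast of 1.85 Å for N8-N1 came out 0.35 Å too long.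

Lengths of unlike bonds are hard to set side by side, and bond orders serve for that purpose; the charges are IAO charges and the bond orders are of Wiberg's kind, in the IAO basis, at B3LYP-D3(BJ)/def2-SVP on the data set's geometries. For the two nitrogen bonds, C9-N8 has made 57% of its change in bond order at the transition state, and N8-N1 has made 12% of its change in bond order. In direct comparison, at the transition state, N8-N1 is less advanced than C9-N8. For the two bonds to the hydrogen, H4-O4 has made 44% of its change in bond order at the transition state, and C2-H4 has made 41% of its change in bond order. The forecast that hydrogen transfer and nitrogen-nitrogen cleavage would run ahead of carbon-nitrogen bond formation did not hold. Against the nitrogen-nitrogen bond, at the transition state, H4-O4 is further along than N8-N1. Over the ring as a whole, on average the four forming and breaking bonds stand at 38% of their change in bond order at the transition state, and the transition state is early.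

The answer: a barrier of 35.3 kcal/mol in electronic energy at B3LYP-D3/TZVP in the gas phase (above the separate reactants, each as the data set optimised it on its own); H4-O4 and C2-H4 equally far along at the transition state.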